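I want the bonds that change in `C[C:6](O)([CH3:9])[C:8](C)(C)[CH:1]=O>>C[C:6](O)=[C:8](C)C.O=[CH:1][CH3:9]`: C9-C1 has to form, while C6-C9 and C8-C1 have to break. I read the atoms next. C6 carries the hydroxyl group, one methyl group and the methyl carbon C9. C8 carries two methyl groups and the formyl carbon C1. C9 therefore has to travel from C6 to C1. C1 leaves C8 and keeps its oxygen. C6-C8 rises to a double bond, and the hydroxyl group stays on C6. That leaves `C[C:8](C)=[C:6](C)O` on one side and `[CH3:9][CH:1]=O` on the other. I have the atoms of the ring now. At the saddle point the reacting atoms form a ring of four atoms: C6, C9, C1 and C8.

I fix the structures next. The saddle point and the minima on both sides were optimised at B3LYP-D3(BJ)/def2-SVP in the gas phase. Every other level here is a single point on those structures. Two questions are open. How high is this saddle point at each level? And how far apart do the levels put it?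

Unless something else is named, an energy here is an electronic energy at B3LYP-D3(BJ)/def2-SVP in the gas phase, and a barrier is counted from the minimum at the reactant end of the path. I start with the level of the structures, where the calculation finds a barrier in electronic energy above the minimum at the reactant end of the path at B3LYP-D3(BJ)/def2-SVP in the gas phase that comes to 68.5 kcal/mol. Next I remove the dispersion term and keep the basis set. That single point gives a barrier in electronic energy above the minimum at the reactant end of the path at B3LYP/def2-SVP//B3LYP-D3(BJ)/def2-SVP in the gas phase that comes to 68.6 kcal/mol. Then I change functional and basis set in one move. This single point gives a barrier in electronic energy above the minimum at the reactant end of the path at M06-2X/def2-TZVP//B3LYP-D3(BJ)/def2-SVP in the gas phase that comes to 73.5 kcal/mol.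

Now the two ends of the path. What is the reaction energy at each level? I take the same order and begin with an 11.2 kcal/mol reaction energy in electronic energy between the minima at the two ends of the path at B3LYP-D3(BJ)/def2-SVP in the gas phase. Next I write down an 8.6 kcal/mol reaction energy in electronic energy between the minima at the two ends of the path at B3LYP/def2-SVP//B3LYP-D3(BJ)/def2-SVP in the gas phase. Then comes a 15.0 kcal/mol reaction energy in electronic energy between the minima at the two ends of the path at M06-2X/def2-TZVP//B3LYP-D3(BJ)/def2-SVP in the gas phase.

I return to the barrier and set each level beside the level of the structures. What does the dispersion term do here? At B3LYP-D3(BJ)/def2-SVP, in electronic energy, the D3(BJ) dispersion term moves the barrier, counted from the minimum at the reactant end of the path, by 0.1 kcal/mol, which counts as about the same. And what separates the level with the other functional and basis set? Set against B3LYP-D3(BJ)/def2-SVP, M06-2X/def2-TZVP//B3LYP-D3(BJ)/def2-SVP raises the barrier, counted from the minimum at the reactant end of the path, by 5.0 kcal/mol, both in electronic energy in the gas phase.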